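`CN(C)C(=O)[C@H]1C[C@H:7]2[N:1]=[N:3][C@@H:2]1[CH:4]=[N:9]2>>CN(C)C(=O)[C@H]1C[CH:7]=[N:9][CH:4]=[CH:2]1.[N:3]#[N:1]`

`CC(C)(C)[C@H]1C[C@H:7]2[N:1]=[N:3][C@@H:2]1[CH:4]=[N:9]2>>CC(C)(C)[C@H]1C[CH:7]=[N:9][CH:4]=[CH:2]1.[N:3]#[N:1]`

As drawn, from left to right, either reaction is a retro-Diels-Alder loss of dinitrogen from the bridged adduct of an azine and an alkene or allene.

One substituent separates the two structures: the dimethylcarbamoyl member carries a dimethylcarbamoyl group where the tert-butyl member carries a tert-butyl group, and every other atom is drawn alike. That group stands on an unlabelled ring carbon bonded to C2, which places it next to a reacting atom and on none itself. A methylene carbon links this ring carbon to C7. Each reactant is a bicyclic molecule with C2 and C7 as bridgeheads, joined by three bridges of two atoms each: N3 and N1 with a double bond between them, C4 and N9 with a double bond between them, and the substituted carbon with the methylene carbon. Two bonds break, C2-N3 and N1-C7, and no new bond forms between separate atoms as drawn. N3-N1 rises to a triple bond, and the nitrogen bridge leaves as dinitrogen. C7-N9 rises to a double bond, C2-C4 rises to a double bond, and N9-C4 drops to a single bond. The second product is a six-membered ring with one nitrogen, N9, and it keeps the substituent on its saturated ring carbon next to the methylene carbon.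

For either member a barrier is the height above the reactant at its lowest located minimum; each structure is optimised at B3LYP-D3(BJ)/def2-SVP, and the harmonic frequencies are computed on it at the same level; a gap is called only where it is larger than 1.0 kcal/mol; every barrier below is computed at B3LYP-D3(BJ)/def2-SVP in the gas phase; the zero-point-corrected energy is the electronic energy plus the zero-point energy of the harmonic vibrations. For the dimethylcarbamoyl member the barrier in electronic energy is 7.4 kcal/mol, for the tert-butyl member it is 9.3 kcal/mol; the dimethylcarbamoyl member's is the lower by 1.9 kcal/mol. In the zero-point-corrected energy one finds a barrier of 5.4 kcal/mol for the dimethylcarbamoyl member and of 7.3 kcal/mol for the tert-butyl member; the dimethylcarbamoyl member's is the lower by 1.9 kcal/mol. Going from electronic energy to the zero-point-corrected energy, the barrier of the dimethylcarbamoyl member moves by -2.0 kcal/mol, that of the tert-butyl member by -2.0 kcal/mol: taken as the tert-butyl member's barrier less the dimethylcarbamoyl member's, the gap is +1.9 kcal/mol before the change and after, the same to the tenth. For the 416 pairs counted in this class, which 385 reactions make up, by size, the median move is 1.9 kcal/mol for a barrier and 0.1 kcal/mol for a gap, and eight gaps of ten move by 0.1 kcal/mol or less; where the gap is called in electronic energy, in 71 pairs, the order holds in the zero-point-corrected energy in 59, turns in none and is too close to call in 12; this pair is one of those counted. As for a further pair of this class, take the gap in electronic energy as the estimate of the gap in the zero-point-corrected energy, usually to within 0.1 kcal/mol; the barriers themselves move at least twice as far: 1.9 kcal/mol in the median against 0.1 kcal/mol; these numbers are on the change of the kind of energy alone, not on how true the harmonic treatment is. This pair's gap moves by 0.0 kcal/mol, within the allowance of 0.1 kcal/mol; the pair's order holds: the dimethylcarbamoyl member has the lower barrier in electronic energy and in the zero-point-corrected energy.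

How often such an estimate holds was counted on some computed cases of the class; for further cases it may hold less often.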